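Question: which molecules and which bonds take part in the step `Cc1ccc([CH2:2][CH2:5][Se@@:9](C)=[O:4])cc1>>Cc1ccc([CH:2]=[CH2:5])cc1.C[Se:9][OH:4]`?

As drawn, from left to right, this step is a selenoxide syn elimination.

The reacting carbon C2 is a benzylic methylene carbon: it carries the para-methylphenyl ring and H2, and it is joined to C5, the methylene carbon that links the chain to selenium. Se9 carries C5, a methyl group and O4, with the selenium-oxygen link drawn double and the selenium drawn with a fixed configuration. The reactant side is one molecule, `Cc1ccc([CH2:2][CH2:5][Se@@:9](C)=[O:4])cc1`, and in it C2, C5 and Se9 lie in a row between H2 and O4. No formal charge is drawn on either side.

The product side holds two separate molecules. One is para-methylstyrene, `Cc1ccc([CH:2]=[CH2:5])cc1`, with C2 and C5 as its vinyl group. The other is `C[Se:9][OH:4]`, a small selenium compound with a methyl group and a hydroxyl group on Se9.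

One bond is new on the product side: H2-O4. Two bonds are gone: H2-C2 and C5-Se9. C2-C5 rises to a double bond. The selenium-oxygen link, drawn double in the reactant, is drawn single in the product, where O4 bears the former H2.

A reaction energy here is the product side's energy less the reactant side's, taken between the separate, relaxed molecules of the two sides; throughout this class one molecule becomes two; geometries, harmonic frequencies and energies are all computed at B3LYP-D3(BJ)/def2-SVP in the gas phase.

The correction of this step is -2.3 kcal/mol: its reaction energy is 2.1 kcal/mol in electronic energy and -0.2 kcal/mol with zero-point energy.

The correction is a change in zero-point energy, the energy that every vibration keeps even at absolute zero: one molecule ends as two, so some vibrations have turned into free motion, and the product side holds less zero-point energy.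

Whatever the class, over 8,144 computed steps in which one molecule becomes two, the largest with 24 non-hydrogen atoms, -3.8 kcal/mol is the median correction, and from -5.0 kcal/mol to -2.4 kcal/mol lie four in five; a step of an unknown class can go by this: take 3.8 kcal/mol off its electronic reaction energy, give or take 1.4 kcal/mol.

In this one class 106 steps are counted: median correction -2.3 kcal/mol, four fifths of them between -2.7 kcal/mol and -1.9 kcal/mol; the step told here stands inside that range.

With the class known, take 2.3 kcal/mol off a further step's electronic reaction energy to get the one with zero-point energy, with a margin of 0.4 kcal/mol, that range's farthest reach from its median; neither margin says how accurate a reaction energy is at this level: each measures the spread of the correction.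

On this step, by the count of molecules alone, 2.1 kcal/mol less 3.8 kcal/mol gives -1.7 kcal/mol, 1.5 kcal/mol from the computed -0.2 kcal/mol: outside the count's margin of 1.4 kcal/mol.

With the class's median, 2.1 kcal/mol less 2.3 kcal/mol, the estimate for this step, -0.2 kcal/mol, meets the computed value to the tenth; the nearer estimate is the class's.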